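The fluoro member is drawn as `F[C:4]([CH:1]=[CH2:3])=[CH2:7].O=C1C=CC(=O)[CH:5]=[C:2]1Br>>O=C1C=CC(=O)[C@H:5]2[CH2:7][C:4](F)=[CH:1][CH2:3][C@@:2]12Br`, and the methyl member as `C[C:4]([CH:1]=[CH2:3])=[CH2:7].O=C1C=CC(=O)[CH:5]=[C:2]1Br>>C[C:4]1=[CH:1][CH2:3][C@:2]2(Br)C(=O)C=CC(=O)[C@@H:5]2[CH2:7]1`. Bromine sits on C2 and hydrogen on C5, and each of these two ring carbons is bonded to a carbonyl carbon. On the diene side, C3 and C7 are the two methylene ends, while C1 and C4 are the inner carbons. Two bonds form, C3-C2 and C7-C5, and a new ring of six atoms closes. The one change is the group on C4, fluorine in one member and methyl in the other. C4 is part of neither forming bond, but it is bonded directly to C7, an atom that stands in C7-C5.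

The forecaster reasoned that a methyl group on C4 would raise the diene's filled π system and strengthen the attack of C7 on C5. The forecaster thought that a fluorine there would be a strong inductive acceptor with only partial compensation from its lone pairs. It reasoned that the fluoro diene would be less nucleophilic than the methyl diene. The forecaster expected the methyl member to have the lower barrier. It judged that one remote group should change the barrier by a moderate amount, and that the gap should favour the methyl diene.

The level is ωB97M-V/def2-TZVP//B3LYP-D3(BJ)/def2-SVP in the gas phase and the energies are given in electronic energy, unless something else is named; a barrier is counted from the separated molecules. The blind forecast that the methyl member would have the lower barrier holds: the barrier in electronic energy above the separated molecules at ωB97M-V/def2-TZVP//B3LYP-D3(BJ)/def2-SVP in the gas phase for the fluoro member, 15.4 kcal/mol, is higher than that for the methyl member, 12.9 kcal/mol. On the size of that gap, the blind forecast of 2.0 kcal/mol for the gap by which the methyl member would lie below the other, both barriers taken in electronic energy above the separated molecules at ωB97M-V/def2-TZVP//B3LYP-D3(BJ)/def2-SVP in the gas phase, came out 0.5 kcal/mol too small, which counts as a hit. Stated as a difference between the two dienes, the barrier in electronic energy above the separated molecules at ωB97M-V/def2-TZVP//B3LYP-D3(BJ)/def2-SVP in the gas phase of the fluoro member lies 2.5 kcal/mol above that of the methyl member.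

The bond orders are of Wiberg's kind, in the IAO basis, at B3LYP-D3(BJ)/def2-SVP. The group on C4 stands next to C7. The bond to ask about next is C7-C5, with C3-C2 at the other end of the diene. C7-C5 at the transition state of the fluoro member, 2.06 Å, is shorter than C3-C2, 2.43 Å. At the transition state of the fluoro member, C3-C2 is less advanced than C7-C5. C7-C5 at the transition state of the methyl member, 2.07 Å, is shorter than C3-C2, 2.44 Å. At the transition state of the methyl member, C7-C5 is further along than C3-C2. Set side by side, the two members are about the same in the C3-C2 distance, the C7-C5 distance, the share of its change in bond order that C3-C2 has made and the share of its change in bond order that C7-C5 has made, all at the transition state. The transition state is early in both members.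

Where each path ends is the remaining question. The reaction energy in electronic energy between the separate, relaxed molecules of the two sides at ωB97M-V/def2-TZVP//B3LYP-D3(BJ)/def2-SVP in the gas phase for the methyl member, -47.4 kcal/mol, is lower than that for the fluoro member, -45.8 kcal/mol. The method behind the geometries has its own pair of barriers, and the barrier in electronic energy above the separated molecules at B3LYP-D3(BJ)/def2-SVP in the gas phase for the fluoro member, 8.8 kcal/mol, is higher than that for the methyl member, 6.0 kcal/mol.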